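Look at the drawing and start with the groups around the reacting atoms: `C[N+:7](C)([O-:5])[CH2:3]/[CH:2]=[CH:8]/c1ccncc1>>C[N:7](C)[O:5][C@H:8](c1ccncc1)[CH:2]=[CH2:3]`. The step drawn here, read from left to right, is a [2,3]-Meisenheimer rearrangement of an allylic amine oxide. What do you see in the reactant? N7 carries two methyl groups, O5 and the methylene carbon C3, and the drawing gives N7 a formal positive charge and O5 a formal negative one. Where does C3 lead? To C2, which is joined by a double bond, drawn trans, to C8. And what sits on C8? One hydrogen and a pyridine ring, joined through the ring carbon opposite the ring nitrogen. Now compare the two sides. C8-O5 forms. C3-N7 breaks. C2-C3 rises to a double bond, and C8-C2 drops to a single bond. What do you have on the right? A neutral molecule with no formal charges, in which O5 links the dimethylamino nitrogen N7 to C8. C2 and C3 make up a vinyl group on C8, with C3 as its methylene end. C8 carries four different groups, hydrogen, O5, the pyridine ring and C2, and it is drawn with one defined configuration. Every barrier here is an electronic energy at B3LYP-D3(BJ)/def2-SVP; no structure was relaxed in a solvent model: each such model acts on the gas-phase geometries as they are; as its zero a barrier has the reactant at its lowest located minimum. The barrier of this step is 13.6 kcal/mol in a conductor-like polarizable continuum model of acetonitrile, 12.6 kcal/mol in the SMD (solvation model based on density) continuum model of acetonitrile, a shift of -1.0 kcal/mol with the change of model. Taking the 43 counted steps of the class together, a median shift of -1.0 kcal/mol is found, and a span of -1.5 kcal/mol to -0.8 kcal/mol for eight of ten; this step is one of the counted; it lies within that span. When a further step of the class is taken up, to get the barrier in the SMD model of acetonitrile, take 1.0 kcal/mol off the one in the conductor-like model of acetonitrile; the margin on that is 0.5 kcal/mol (so far does the span reach from its median); the margin is as wide as the shift scatters in the class and says nothing of a model's accuracy. For the step at hand, 13.6 kcal/mol less 1.0 kcal/mol gives 12.6 kcal/mol, the very value computed in the SMD model of acetonitrile, to the tenth; with nothing taken off the gap would be 1.0 kcal/mol. On the same geometries the more reliable ωB97M-V/def2-TZVP puts this step's gas-phase barrier 11.3 kcal/mol higher than B3LYP-D3(BJ)/def2-SVP does.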